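Question: which bonds change between which atoms in the step `COC(=O)C[S@:9](=[O:1])[S:5][CH:8](C)C>>COC(=O)C[S:9][OH:1].C[C:8](C)=[S:5]`, and what does its barrier come to?

In the reactant `COC(=O)C[S@:9](=[O:1])[S:5][CH:8](C)C`, S9 bears three groups: the doubly bonded oxygen O1, a methylene carbon that carries the methyl ester group, and S5. S9 is a stereocentre as drawn. S5 is a divalent sulfur linking S9 to C8, and C8 carries two methyl groups and the hydrogen H8, its only hydrogen.

The step drawn here, read from left to right, is a syn elimination of a thiosulfinate over five centres, giving a thiocarbonyl compound and a sulfenic acid.

The reacting atoms are O1, S9, S5, C8 and H8, and at the saddle point they form a ring of five atoms. Two bonds break: H8-C8 and S5-S9. One bond forms: H8-O1. In the same step, C8-S5 rises to a double bond and S9-O1 drops to a single bond. The sulfenic acid `COC(=O)C[S:9][OH:1]` bears O1 and H8 as a hydroxyl group on S9, and the thiocarbonyl compound `C[C:8](C)=[S:5]` has S5 as a terminal sulfur on C8.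

Measured from the reactant at its lowest located minimum, the two barriers share one level, B3LYP-D3(BJ)/def2-SVP in the gas phase, which also gave geometries and harmonic frequencies; in this class one molecule passes through the saddle point. The energy that vibrations keep at absolute zero, the zero-point energy, differs between starting point and saddle point: that difference is added to the electronic barrier. This step's correction, -3.7 kcal/mol, is the barrier with zero-point energy, 13.2 kcal/mol, less the electronic barrier, 16.9 kcal/mol. Among 96 steps of this class the correction runs from -3.9 kcal/mol to -3.3 kcal/mol in four cases of five, with -3.5 kcal/mol as its median; the step told here lies inside that range. For a further step of the class: its electronic barrier less 3.5 kcal/mol, margin 0.4 kcal/mol: enough in at least four of five counted steps. On this step the rule predicts 13.4 kcal/mol, the calculation finds 13.2 kcal/mol, 0.2 kcal/mol away, inside the margin. Oxidised sulfur needs a larger basis than def2-SVP. This step's electronic barrier is better taken from ωB97M-V/def2-TZVP, which on the same geometries gives 29.2 kcal/mol.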